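Which bonds have to be made and broken, atom by atom, in `Br[C:2]([CH:8]=[CH2:9])=[CH2:5].CC1(C)CC(C)(C)[C:4]1=[S:1]>>CC1(C)CC(C)(C)[C:4]12[CH2:5][C:2](Br)=[CH:8][CH2:9][S:1]2`? As drawn, from left to right, this step is a hetero-Diels-Alder reaction of a diene with a thiocarbonyl compound.

Start with the new ones: on the product side you find two bonds, C5-C4 and C9-S1. And what is gone? Look at the double bonds on the left. C4-S1 drops to a single bond, and C5-C2 and C8-C9 each drop to a single bond as well. C2-C8, the single bond in the middle of the diene, rises to a double bond.

Who are the partners? The diene is a chain of four carbons with C5 and C9 as its methylene ends, a bromine on C2 and one hydrogen on C8. The thiocarbonyl compound is a cyclobutane with C4 as its thiocarbonyl carbon; each ring neighbour of C4 carries two methyl groups. And on the right? You have one molecule, with a six-membered ring holding one sulfur atom and sharing one carbon with the cyclobutane. That shared carbon is C4, now bonded to S1, C5 and its two ring neighbours. In the new ring, C5 stands between C4 and C2, and C9 stands between C8 and S1.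

All energies are electronic energies in the gas phase; both levels are run on one set of geometries, from B3LYP-D3(BJ)/def2-SVP; a reaction energy is the difference between the separate, relaxed molecules of the two sides. For this step the calculation gives a reaction energy of -21.3 kcal/mol at B3LYP/def2-SVP and of -34.5 kcal/mol at B3LYP-D3(BJ)/def2-SVP; the shift is -13.2 kcal/mol. In this class, with 160 steps counted, the shift has its median at -11.5 kcal/mol; -14.2 kcal/mol to -7.9 kcal/mol holds eight of ten; among those counted, this step lies inside that span. For a further step in this class, its reaction energy at B3LYP/def2-SVP less 11.5 kcal/mol stands for the one at B3LYP-D3(BJ)/def2-SVP, with a margin of 3.6 kcal/mol (how far that span reaches from its median); what the margin covers is the shift's spread among the counted steps, not the error of either level. Worked on this step, -21.3 kcal/mol less 11.5 kcal/mol makes -32.8 kcal/mol; the calculation at B3LYP-D3(BJ)/def2-SVP has -34.5 kcal/mol, 1.7 kcal/mol away, inside the margin; if the 11.5 kcal/mol is left out, the gap comes to 13.2 kcal/mol.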